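`CC(=O)O/[CH:2]=[CH:9]/[CH:7]=[CH:3]/C.N#C[C:6]#[CH:8]>>CC(=O)O[C@H:2]1[CH:9]=[CH:7][C@@H:3](C)[CH:8]=[C:6]1C#N`

`CO/[CH:2]=[CH:9]/[CH:7]=[CH:3]/C.N#C[C:6]#[CH:8]>>CO[C@@H:2]1[CH:9]=[CH:7][C@H:3](C)[CH:8]=[C:6]1C#N`

One class holds both reactions shown: taken from left to right as drawn, either one is a Diels-Alder reaction with an alkyne as the dienophile.

The acetoxy member and the methoxy member differ in one group: an acetoxy group in the former, a methoxy group in the latter, each bound through an oxygen atom. On the left-hand side of each reaction stand two separate molecules. One holds a chain of four carbon atoms, C2, C9, C7 and C3, with double bonds C2-C9 and C3-C7 and a methyl group on C3. The other is an alkyne, with a triple bond C8-C6 and a cyano group on C6. On the right-hand side stands one molecule, built on a six-membered ring of C2, C9, C7, C3, C8 and C6. The right-hand side has two bonds that the left-hand side lacks: C3-C8 forms and C2-C6 forms. C7-C9, a single bond on the left-hand side, rises to a double bond. C3-C7 and C9-C2 each drop to a single bond, and C8-C6 is a double bond on the right-hand side. On each side the changed group stands on C2, itself an atom whose bonds change: at one end of the chain on the left-hand side, and on a ring atom bonded to C6 and C9 on the right-hand side.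

Lower means more negative or less positive, and a lower member is named only where the two differ by more than 1.0 kcal/mol; both reaction energies are defined alike: the difference between the separate, relaxed molecules of the two sides, with the left-hand side subtracted; the four reaction energies are electronic energies, computed for the gas phase; at neither level is a structure relaxed again: reactants and products stand as optimised at B3LYP-D3(BJ)/def2-SVP.

Taken at B3LYP-D3(BJ)/def2-SVP, the reaction energy is -62.8 kcal/mol in the acetoxy member's case and -59.2 kcal/mol in the methoxy member's; the acetoxy member's reaction energy is the lower of the two, by 3.6 kcal/mol.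

At ωB97M-V/def2-TZVP, -65.2 kcal/mol is computed as the reaction energy of the acetoxy member, -61.5 kcal/mol as that of the methoxy member; the difference comes to 3.7 kcal/mol, and the lower value belongs to the acetoxy member.

On paper, the methoxy member's reaction forwards and the acetoxy member's backwards add up to an exchange, whose energy is the methoxy member's reaction energy less the acetoxy member's.

As the level changes, the acetoxy member's reaction energy shifts by -2.4 kcal/mol, the methoxy member's by -2.3 kcal/mol; that takes the difference from +3.6 kcal/mol to +3.7 kcal/mol: a change of 0.1 kcal/mol.

In this class, where 112 pairs of 157 reactions are counted, the median shift of a reaction energy is 2.5 kcal/mol in size, the median change of a difference 0.5 kcal/mol; eight in ten differences change by 1.4 kcal/mol or less; 92 pairs can be ranked at B3LYP-D3(BJ)/def2-SVP, and at ωB97M-V/def2-TZVP the ranking is unchanged in 81, reversed in none and lost, as too close, in 11; this pair was itself counted for the class.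

If a pair is a new one of this class, take the difference at ωB97M-V/def2-TZVP to be its value at B3LYP-D3(BJ)/def2-SVP: within 1.4 kcal/mol of that value eight times out of ten; the lower member stays the lower in 81 of 92 pairs that can be ranked; a difference changes by 0.5 kcal/mol in the median, a reaction energy on its own shifts by 2.5 kcal/mol: at least twice as much; whether either level is right in itself, these counts do not say.

The rule, applied to this pair, misses by 0.1 kcal/mol, within the 1.4 kcal/mol allowed; the ranking is the same both times: the acetoxy member lies lower at B3LYP-D3(BJ)/def2-SVP and at ωB97M-V/def2-TZVP.

How often such an estimate holds was counted on some computed cases of the class; for further cases it may hold less often.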